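Start with what is drawn, and claim nothing beyond it: `CC(C)/[N:2]=[CH:1]/[N-:9][N+:5]#[C:3]C>>CC(C)[n:2]1[c:3](C)[n:5][n:9][cH:1]1`. On the left, N2 carries the isopropyl group and is double-bonded to C1, which bears a single hydrogen. C1 is joined to N9, which has the formal negative charge. N9 is joined to N5, which has the formal positive charge, and N5 is triple-bonded to C3, which bears the methyl group. The new bond is C3-N2, and it closes the ring. The product on the right is a five-membered ring.

The step drawn here, read from left to right, is a ring closure of an N-imidoyl nitrile imine to a 4H-1,2,4-triazole.

What has to be known before anyone speaks of the barrier of this step? How high is it, and in which kind of energy? From which point is it counted? Does the figure move when the kind of energy, the level or the medium changes?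

An agreed convention has to come before any figure: energies are given in electronic energy at ωB97M-V/def2-TZVP//B3LYP-D3(BJ)/def2-SVP in the gas phase and a barrier is counted from the minimum at the reactant end of the path, unless something else is named. The step has to cross a barrier of 4.6 kcal/mol at ωB97M-V/def2-TZVP//B3LYP-D3(BJ)/def2-SVP in the gas phase, in electronic energy, above the minimum at the reactant end of the path.

Is that the figure to quote? The next kind of energy in line brings a barrier of 4.1 kcal/mol at ωB97M-V/def2-TZVP//B3LYP-D3(BJ)/def2-SVP in the gas phase, in electronic energy with zero-point energy, above the minimum at the reactant end of the path. Enthalpy comes next, with a barrier of 3.6 kcal/mol at ωB97M-V/def2-TZVP//B3LYP-D3(BJ)/def2-SVP in the gas phase, in enthalpy, above the minimum at the reactant end of the path.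

The free energy of activation is the gap in free energy between the saddle point and the starting minimum.

For this step the calculation has a barrier of 5.3 kcal/mol at ωB97M-V/def2-TZVP//B3LYP-D3(BJ)/def2-SVP in the gas phase, in free energy (harmonic, 1 atm), above the minimum at the reactant end of the path. What does the treatment of the low modes do? It leads to a barrier of 4.8 kcal/mol at ωB97M-V/def2-TZVP//B3LYP-D3(BJ)/def2-SVP in the gas phase, in free energy (low modes after Grimme, 1 atm), above the minimum at the reactant end of the path. And the standard state? One value is a barrier of 5.3 kcal/mol at ωB97M-V/def2-TZVP//B3LYP-D3(BJ)/def2-SVP in the gas phase, in free energy (harmonic, 1 M), above the minimum at the reactant end of the path.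

A sceptic also asks what the figure owes to the method. Taking the structures as they stand, level after level on the same structures (the saddle point and the minima on both sides, from B3LYP-D3(BJ)/def2-SVP), the barrier in electronic energy above the minimum at the reactant end of the path in the gas phase reads 6.1 kcal/mol at B3LYP-D3(BJ)/def2-SVP, 6.5 kcal/mol at M06-2X/6-31G(d), 5.3 kcal/mol at ωB97X-D/6-311+G(d,p), 5.9 kcal/mol at ωB97X-D/def2-TZVP and 4.6 kcal/mol at ωB97M-V/def2-TZVP.

What of a surrounding medium? The barrier, counted from the minimum at the reactant end of the path, moves by 0.5 kcal/mol on the way from the gas phase into a conductor-like polarizable continuum model of acetonitrile, at B3LYP-D3(BJ)/def2-SVP, in electronic energy: the two values count as about the same. For the second solvent, the barrier, counted from the minimum at the reactant end of the path, moves by 0.3 kcal/mol on the way from the gas phase into a conductor-like polarizable continuum model of toluene, at B3LYP-D3(BJ)/def2-SVP, in electronic energy: the two values count as about the same.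

Where does the step lead? The step has a -52.8 kcal/mol reaction energy at B3LYP-D3(BJ)/def2-SVP in the gas phase, in electronic energy, between the minima at the two ends of the path. It also shows a -59.8 kcal/mol reaction energy at ωB97M-V/def2-TZVP//B3LYP-D3(BJ)/def2-SVP in the gas phase, in electronic energy, between the minima at the two ends of the path.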